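In `C=C[N:5]=[N+:6]=[N-:2].N#C[C:7](C#N)=[CH2:8]>>C=C[N:5]1[N:6]=[N:2][CH2:8][C:7]1(C#N)C#N`, a vinyl group sits on N5 at one end of the three-nitrogen chain, and N2 at the other end carries no substituent. Two cyano groups sit on C7 of the other molecule, while C8 is a bare methylene end. The step drawn here, read from left to right, is a 1,3-dipolar cycloaddition of an azide to an alkene. Partner A is `C=C[N:5]=[N+:6]=[N-:2]`, which bears N2, N5 and N6, and partner B is `[CH2:8]=[C:7](C#N)C#N`, which bears C7 and C8. Two new bonds form, N5-C7 and N2-C8. The product ring holds five atoms. C7-C8 drops to a single bond, and N5-N6 drops to a single bond as well.

The forecaster reasoned that the two cyano groups on C7 would pull electron density out of partner B. It expected the filled orbital of partner A to feed an empty orbital concentrated on C8. The forecaster mistakenly argued that N2 would carry the bulk of the nucleophilic character, since the vinyl group should share the lone pair of N5 into conjugation; the nucleophilic end of an azide is in fact the substituted nitrogen, here N5. On the forecaster's reasoning, C7 should be a poor match for N5. The forecaster concluded that N2-C8 would run ahead of N5-C7 at the transition state. The forecaster guessed a length for each of these contacts, and it expected N5-C7 to be the longer. The forecaster reasoned that a small orbital gap would make the barrier an easy one to cross.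

How long are the two forming bonds at the saddle point? The optimised structure has lengths of 2.31 Å for N5-C7 and 1.88 Å for N2-C8 at the transition state. On N5-C7, the forecast of 2.60 Å for N5-C7 proved 0.29 Å too long. The forecast of 2.05 Å for N2-C8 proved 0.17 Å too long.

How far has each bond travelled by this point? Here the charges are IAO charges and the bond orders are of Wiberg's kind, in the IAO basis, at B3LYP-D3(BJ)/def2-SVP. The calculation finds N2-C8 with a bond order of 0.52 at the transition state and N5-C7 with a bond order of 0.23. The same structure has C7-C8 with a bond order of 1.35 and N5-N6 with a bond order of 1.44. N2-C8 has covered 51% of the way to its product bond order, while N5-C7 has covered 25% of the way to its product bond order. The blind forecast that N2-C8 would be further along than N5-C7 at the transition state holds: N2-C8 is further along than N5-C7 at the transition state. The path runs in one stage, and along the path N5-C7 lags behind N2-C8. The transition state is early, with a synchronicity of 0.65 at the transition state.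

The next question is the height of the climb. For the energies, unless something else is named, barriers are counted from the complex of the two partners and given in enthalpy, in the gas phase, at ωB97M-V/def2-TZVP//B3LYP-D3(BJ)/def2-SVP. The computed path has a 22.7 kcal/mol barrier above the complex of the two partners, in enthalpy at ωB97M-V/def2-TZVP//B3LYP-D3(BJ)/def2-SVP in the gas phase. The blind forecast of 14.0 kcal/mol for the barrier in enthalpy above the complex of the two partners at ωB97M-V/def2-TZVP//B3LYP-D3(BJ)/def2-SVP in the gas phase proved 8.7 kcal/mol too low.

What does it cost to bend each partner into shape, and what comes back from their contact? The 22.3 kcal/mol of electronic energy to distort partner A, the 9.8 kcal/mol of electronic energy to distort partner B and the electronic interaction energy of -19.5 kcal/mol between them add up to the barrier of 12.6 kcal/mol in electronic energy above the separated molecules at B3LYP-D3(BJ)/def2-SVP in the gas phase.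

The step ends with a -15.2 kcal/mol reaction energy between the minima at the two ends of the path, in enthalpy at ωB97M-V/def2-TZVP//B3LYP-D3(BJ)/def2-SVP in the gas phase.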